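`CO[C:7]1=[C:1](C)[C@H:11]2[C:9](=O)[O:8][C@@H:5]1[CH:10]=[C:3]2C(F)(F)F>>O=[C:9]=[O:8].CO[c:7]1[cH:5][cH:10][c:3](C(F)(F)F)[cH:11][c:1]1C`

`CO[C:3]1=[CH:10][C@@H:5]2[O:8][C:9](=O)[C@H:11]1[C:1](C)=[C:7]2OC>>CO[c:3]1[cH:10][cH:5][c:7](OC)[c:1](C)[cH:11]1.O=[C:9]=[O:8]`

Read from left to right, both reactions drawn here are of one class: each is a retro-Diels-Alder loss of carbon dioxide from the bicyclic adduct of a 2-pyrone and an alkyne.

Both reactants share one skeleton, and the labels run alike in the two. The bridgehead carbons C5 and C11 each bear one hydrogen and are joined by three bridges of two atoms each. One bridge is the lactone unit: O8 is bonded to C5, and the carbonyl carbon C9 is bonded to C11. The second bridge is the double bond C1-C7, with a methyl group on C1, which is bonded to C11, and a methoxy group on C7, which is bonded to C5. The third bridge is the double bond C3-C10, with C3 bonded to C11 and C10, bearing hydrogen, bonded to C5. In the trifluoromethyl member and in the methoxy member alike, two bonds break, C11-C9 and C5-O8, and no bond forms between atoms that were apart. O8 and C9, with the carbonyl oxygen on C9, become carbon dioxide, in which O8-C9 rises to a double bond. C1, C3, C5, C7, C10 and C11 remain as a benzene ring. The one group that is changed sits on C3: a trifluoromethyl group in the trifluoromethyl member, a methoxy group in the methoxy member. C3 is the end of neither breaking bond; it is bonded directly to C11, the atom that loses C9. The arene from the trifluoromethyl member carries methoxy on C7, methyl on C1 and trifluoromethyl on C3; the arene from the methoxy member carries methoxy on C3 and C7 and methyl on C1.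

Electronic energy and the gas phase apply to every barrier here; the zero of both barriers is the reactant at its lowest located minimum; at 1.0 kcal/mol or less a gap counts as too close to call; both levels use one set of geometries, optimised at B3LYP-D3(BJ)/def2-SVP. At B3LYP/def2-SVP the calculation gives 16.1 kcal/mol for the trifluoromethyl member and 14.0 kcal/mol for the methoxy member; the gap is 2.1 kcal/mol, and the lower barrier is the methoxy member's. At B3LYP-D3(BJ)/def2-SVP, the trifluoromethyl member has a barrier of 15.7 kcal/mol and the methoxy member one of 13.5 kcal/mol; the methoxy member's is the lower by 2.2 kcal/mol. The change from B3LYP/def2-SVP to B3LYP-D3(BJ)/def2-SVP moves the trifluoromethyl member's barrier by -0.4 kcal/mol and the methoxy member's by -0.5 kcal/mol; taken as the methoxy member's barrier less the trifluoromethyl member's, the gap is -2.1 kcal/mol at B3LYP/def2-SVP and -2.2 kcal/mol at B3LYP-D3(BJ)/def2-SVP, a move of 0.1 kcal/mol. Across 329 counted pairs of 247 reactions in this class, by size, the median move is 0.3 kcal/mol for a barrier and 0.1 kcal/mol for a gap, and eight gaps of ten move by 0.3 kcal/mol or less; of the 126 pairs with a called gap at B3LYP/def2-SVP the order is the same at B3LYP-D3(BJ)/def2-SVP for 116, the other way round for none and too close to call for 10; this pair is one of those counted. If a further pair of this class is in question, the gap at B3LYP/def2-SVP carries over to B3LYP-D3(BJ)/def2-SVP as it is, within 0.3 kcal/mol in eight cases of ten; against a gap's 0.1 kcal/mol, a barrier's own median move is 0.3 kcal/mol: twice as much or more; what is counted is what the change of level does to a pair's gap, not the error of either level. The gap of this pair moves by 0.1 kcal/mol, which lies within the 0.3 kcal/mol that covers eight cases of ten; and the order stands: the lower barrier is the methoxy member's at B3LYP/def2-SVP and at B3LYP-D3(BJ)/def2-SVP.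

How often such an estimate holds was counted on some computed cases of the class; for further cases it may hold less often.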